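Which groups sit on the reacting atoms of `COC(=O)[c:7]1nc[cH:2][n:1][n:5]1.CO[C:8]#[CH:3]>>COC(=O)[c:7]1nc[cH:2][c:8](OC)[cH:3]1.[N:1]#[N:5]`?

Two molecules stand on the left. `COC(=O)[c:7]1nc[cH:2][n:1][n:5]1` is a triazine, a six-membered ring of three nitrogen atoms and three carbon atoms, and `[CH:3]#[C:8]OC` is an alkyne. C7 of the triazine carries a methyl ester group and is bonded to N5 and to the unlabelled ring nitrogen. C2 carries a hydrogen and is bonded to N1, the ring neighbour of N5. In the alkyne, C8 carries a methoxy group and C3 a hydrogen.

The step drawn here, read from left to right, is a Diels-Alder reaction of a triazine or pyridazine with an alkyne in which dinitrogen leaves in the same kinetic step.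

From the saddle point the path followed at this level leads down to the aromatic ring and dinitrogen and passes the bicyclic adduct's geometry without stopping at a minimum.

Which bonds are new, and which are gone? Two bonds form, C7-C3 and C2-C8, and two break, C7-N5 and N1-C2.

What stands on the right? `COC(=O)[c:7]1[cH:3][c:8](OC)[cH:2]cn1` is a pyridine, and its six-membered ring has one nitrogen atom, with C3 and C8 between C7 and C2. C3-C8, a triple bond in the alkyne, is a bond of this ring. `[N:1]#[N:5]` is dinitrogen, made of N1 and N5, and N5-N1 is its triple bond.

Electronic energies in the gas phase are used throughout; one set of geometries, optimised at B3LYP-D3(BJ)/def2-SVP, serves both levels; a reaction energy is the difference between the separate, relaxed molecules of the two sides.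

This step's reaction energy is -116.0 kcal/mol at B3LYP-D3(BJ)/def2-SVP and -118.4 kcal/mol at ωB97M-V/def2-TZVP: a shift of -2.4 kcal/mol.

For this class (156 counted steps), the median shift is -2.1 kcal/mol, with eight of ten between -3.2 kcal/mol and -1.1 kcal/mol; this step, one of those counted, lies inside that span.

For a further step in this class, the reaction energy at ωB97M-V/def2-TZVP is estimated as the one at B3LYP-D3(BJ)/def2-SVP less 2.1 kcal/mol, give or take 1.1 kcal/mol, as far as that span reaches from the median; the margin tells how well the one level can stand in for the other in this class, not how accurate either is.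

This step by the rule: -116.0 kcal/mol less 2.1 kcal/mol comes to -118.1 kcal/mol; the calculation at ωB97M-V/def2-TZVP has -118.4 kcal/mol; 0.3 kcal/mol apart, inside the margin.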